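`C[C:8](=[O:3])/[CH:6]=[CH:4]\[O:2][CH:7]=O>>C/[C:8]([O:3][CH:7]=O)=[CH:6]/[CH:4]=[O:2]`

`CC(=O)c1ccc([C:7](=O)[O:2]/[CH:4]=[CH:6]\[C:8](C)=[O:3])cc1>>CC(=O)c1ccc([C:7](=O)[O:3]/[C:8](C)=[CH:6]\[CH:4]=[O:2])cc1`

One class holds both reactions shown: taken from left to right as drawn, either one is a 1,5-shift of an acyl group between the two oxygens of an enol ester of a 1,3-dicarbonyl compound.

Both reactions share one chain of five atoms, O3, C8, C6, C4 and O2, with a methyl group on C8, and both carry a carbonyl carbon, C7, that bears a doubly bonded oxygen of its own. On the left-hand side of the hydrogen member and of the 4-acetylphenyl member alike stands an enol ester: C7 is bonded to O2, O2 to C4, and C4 is doubly bonded to C6, which is joined to the ketone carbon C8 with its oxygen O3. On the right-hand side stands the isomeric enol ester: C7 is bonded to O3, O3 to C8, and C8 is doubly bonded to C6, which is joined to the aldehyde carbon C4 with its oxygen O2. O3-C7 forms and O2-C7 breaks. C8-C6 rises to a double bond, C4-O2 rises to a double bond, O3-C8 drops to a single bond and C6-C4 drops to a single bond. The one group changed is the group on C7, itself an atom whose bonds change: hydrogen in the hydrogen member, a 4-acetylphenyl group in the 4-acetylphenyl member. This group stands next to O2 on the left-hand side and next to O3 on the right-hand side. In the 4-acetylphenyl group a ring carbon is the atom bonded to C7, and the acetyl group stands across the ring from it, further off from the atoms whose bonds change.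

One definition serves both members: right-hand side less left-hand side, taken between the reactant and the product, each at its lowest located minimum; lower means more negative or less positive, and a lower member is named only where the two differ by more than 1.0 kcal/mol; the structures of reactants and products were optimised once, at B3LYP-D3(BJ)/def2-SVP, and their harmonic frequencies come from that level too; the level B3LYP-D3(BJ)/def2-SVP and the gas phase are common to the four reaction energies; the zero-point-corrected energy of a molecule is its electronic energy together with what its harmonic vibrations hold at absolute zero.

Taken in electronic energy, the reaction energy is 2.7 kcal/mol in the hydrogen member's case and 3.5 kcal/mol in the 4-acetylphenyl member's; the two differ by 0.8 kcal/mol: too close to call.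

For the reaction energy in the zero-point-corrected energy the calculation returns 2.3 kcal/mol for the hydrogen member and 3.6 kcal/mol for the 4-acetylphenyl member; the difference comes to 1.3 kcal/mol, and the lower value belongs to the hydrogen member.

The difference, the 4-acetylphenyl member's reaction energy less the hydrogen member's, is itself a reaction energy: that of a formal exchange, the 4-acetylphenyl member's reaction run forwards and the hydrogen member's run backwards.

The shifts from electronic energy to the zero-point-corrected energy are -0.4 kcal/mol (the hydrogen member) and +0.1 kcal/mol (the 4-acetylphenyl member); the difference between the two changes by 0.5 kcal/mol, from +0.8 kcal/mol to +1.3 kcal/mol.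

For this class the count runs over 294 pairs, which draw on 224 reactions: 0.1 kcal/mol is the median size of a difference's change, 0.3 kcal/mol that of a reaction energy's shift; in eight pairs out of ten the change is 0.3 kcal/mol or less; a lower member can be named in electronic energy in 76 pairs: in the zero-point-corrected energy the same member is lower in 69, the other in none, and the call is too close in 7; this pair is one of the pairs counted for the class.

Given a further pair from this class, the difference in the zero-point-corrected energy can be put equal to the one in electronic energy, a rule that is off by 0.3 kcal/mol or less eight times out of ten; of the 76 ranked pairs the ranking survives in 69; one reaction energy alone shifts by 0.3 kcal/mol in the median, at least double the 0.1 kcal/mol of a difference; whether the harmonic treatment is right in itself, these counts do not say.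

This pair: a change of 0.5 kcal/mol in the difference, outside the 0.3 kcal/mol that covers eight pairs in ten; the call is too close in electronic energy; in the zero-point-corrected energy the lower reaction energy belongs to the hydrogen member.

How often such an estimate holds was counted on some computed cases of the class; for further cases it may hold less often.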